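Notes on this step, for later use. Groups first. In `O=[C:8]=[C:2](F)F`, C2 carries two fluorines, C8 carries the oxygen, and C2 and C8 are double-bonded to each other. In `CC[C:3]#[C:1]C(C)(C)C`, C3 and C1 are the two ends of the triple bond: an ethyl group sits on C3 and a tert-butyl group on C1. The step as drawn: `O=[C:8]=[C:2](F)F.CC[C:3]#[C:1]C(C)(C)C>>CC[C:3]1=[C:1](C(C)(C)C)[C:2](F)(F)[C:8]1=O`.

As drawn, from left to right, this step is a [2+2] cycloaddition of a ketene with an alkyne to a cyclobutenone.

Reading the drawing bond by bond: C2-C1 forms, and C8-C3 forms. C2-C8 drops to a single bond. C3-C1 is drawn triple on the left and double on the right. The product holds a four-membered ring of C3, C1, C2 and C8, with the two fluorines on C2 and the oxygen on C8, and the ethyl and tert-butyl groups stay on their original carbons.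

The saddle point and the minima on both sides were optimised at B3LYP-D3(BJ)/def2-SVP. Every other level in these notes is a single point on those structures. Open questions: how high is the saddle point on this path, and how much energy separates its two ends? And what does each of the other levels give for these two quantities?

The level is B3LYP-D3(BJ)/def2-SVP in the gas phase, the energies are given in electronic energy and a barrier is counted from the complex of the two partners, unless something else is named. For the step itself, the calculation finds a barrier that comes to 4.0 kcal/mol in electronic energy above the complex of the two partners at B3LYP-D3(BJ)/def2-SVP in the gas phase. Alongside it stands a reaction energy of -69.7 kcal/mol in electronic energy between the minima at the two ends of the path at B3LYP-D3(BJ)/def2-SVP in the gas phase.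

Now the first of the single points. How high is the saddle point there, and what separates the two ends? This round of single points has a barrier that comes to 4.5 kcal/mol in electronic energy above the complex of the two partners at M06-2X/6-31G(d)//B3LYP-D3(BJ)/def2-SVP in the gas phase. Its partner here is a reaction energy of -72.5 kcal/mol in electronic energy between the minima at the two ends of the path at M06-2X/6-31G(d)//B3LYP-D3(BJ)/def2-SVP in the gas phase. Against the level of the optimisation: with B3LYP-D3(BJ)/def2-SVP as the reference, M06-2X/6-31G(d)//B3LYP-D3(BJ)/def2-SVP moves the barrier, counted from the complex of the two partners, by no more than 0.5 kcal/mol, in electronic energy in the gas phase: the two values count as about the same.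

Then the next single point, and the same two questions. On those same geometries the saddle point comes out with a barrier that comes to 4.3 kcal/mol in electronic energy above the complex of the two partners at M06-2X/6-311+G(d,p)//B3LYP-D3(BJ)/def2-SVP in the gas phase. With it comes a reaction energy of -69.1 kcal/mol in electronic energy between the minima at the two ends of the path at M06-2X/6-311+G(d,p)//B3LYP-D3(BJ)/def2-SVP in the gas phase. With B3LYP-D3(BJ)/def2-SVP as the reference, M06-2X/6-311+G(d,p)//B3LYP-D3(BJ)/def2-SVP moves the barrier, counted from the complex of the two partners, by no more than 0.3 kcal/mol, in electronic energy in the gas phase: the two values count as about the same.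

Last comes the third single point. What does it give for the saddle point and for the ends? Here the calculation has a barrier that comes to 0.6 kcal/mol in electronic energy above the complex of the two partners at PBE0-D3(BJ)/def2-TZVP//B3LYP-D3(BJ)/def2-SVP in the gas phase. Next to it stands a reaction energy of -75.6 kcal/mol in electronic energy between the minima at the two ends of the path at PBE0-D3(BJ)/def2-TZVP//B3LYP-D3(BJ)/def2-SVP in the gas phase. With B3LYP-D3(BJ)/def2-SVP as the reference, PBE0-D3(BJ)/def2-TZVP//B3LYP-D3(BJ)/def2-SVP gives a barrier, counted from the complex of the two partners, that is 3.4 kcal/mol lower, in electronic energy in the gas phase.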